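`COc1ccccc1[C:5]1=[CH:3][C@H:7](C)[N:8]=[N:1][CH2:9]1>>COc1ccccc1[C:5](/[CH:3]=[CH:7]\C)=[CH2:9].[N:8]#[N:1]`

`COC(OC)[C:5]1=[CH:3][C@@H:7](C)[N:8]=[N:1][CH2:9]1>>COC(OC)[C:5](/[CH:3]=[CH:7]\C)=[CH2:9].[N:8]#[N:1]`

Taken from left to right as drawn, the one reaction is a retro-Diels-Alder loss of dinitrogen from a 3,6-dihydropyridazine to a diene and so is the other.

Apart from the opposite configuration drawn at C7, which does not affect the energies, the single change between the two drawings sits on C5: the 2-methoxyphenyl member has a benzene ring there, joined through a ring carbon and carrying a methoxy group on the neighbouring ring carbon, and the dimethoxymethyl member has one carbon there, carrying a hydrogen and two methoxy groups. Left-hand side of both: one molecule, a six-membered ring running C5, C3, C7, N8, N1, C9, with double bonds between C3 and C5 and between N1 and N8, a methyl group on C7, and C9 as a ring methylene. Right-hand side of both: two molecules, dinitrogen from N1 and N8, and an open-chain diene running C9, C5, C3, C7, with the methyl group at the C7 end and C9 as a terminal methylene. Two bonds break: C7-N8 and C9-N1. C3-C7 rises to a double bond, and so does C5-C9. N1-N8 rises to a triple bond. C3-C5 drops to a single bond. The changed group stands directly on an atom whose bonds change, on both sides: on the left on C5 of the ring, on the right on C5 as the inner diene carbon between C9 and C3. Of the two broken bonds, C9-N1 starts one atom away from C5 and C7-N8 two atoms away.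

Both reaction energies are defined alike: the difference between the separate, relaxed molecules of the two sides, with the left-hand side subtracted; two reaction energies within 1.0 kcal/mol of each other are too close to call; otherwise the more negative one is named as the lower; the reaction energies compared are electronic ones, for the gas phase; the structures of reactants and products were optimised once, at B3LYP-D3(BJ)/def2-SVP, and both levels use them.

The reaction energies at B3LYP/def2-SVP are -29.3 kcal/mol (the 2-methoxyphenyl member) and -31.4 kcal/mol (the dimethoxymethyl member); the dimethoxymethyl member's reaction energy is the lower of the two, by 2.1 kcal/mol.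

The 2-methoxyphenyl member's reaction energy at B3LYP-D3(BJ)/def2-SVP amounts to -27.2 kcal/mol, the dimethoxymethyl member's to -28.3 kcal/mol: the dimethoxymethyl member is lower in reaction energy by 1.1 kcal/mol.

The dimethoxymethyl member's reaction energy less the 2-methoxyphenyl member's equals the energy of an exchange on paper, in which the dimethoxymethyl member's reaction runs forwards and the 2-methoxyphenyl member's backwards.

Between B3LYP/def2-SVP and B3LYP-D3(BJ)/def2-SVP the shifts in reaction energy are +2.1 kcal/mol for the 2-methoxyphenyl member, +3.1 kcal/mol for the dimethoxymethyl member; that takes the difference from -2.1 kcal/mol to -1.1 kcal/mol: a change of 1.0 kcal/mol.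

For 315 pairs from 253 reactions of the class, this change of level shifts a reaction energy by 4.3 kcal/mol and the difference within a pair by 0.4 kcal/mol, median sizes; in eight pairs out of ten the difference changes by at most 0.9 kcal/mol; for the 237 pairs that can be ranked at B3LYP/def2-SVP, the ranking at B3LYP-D3(BJ)/def2-SVP is the same in 217, reversed in none and too close to call in 20; this pair is part of that count.

For a pair of the class that was not counted, take the difference as it stands at B3LYP/def2-SVP and use that value at B3LYP-D3(BJ)/def2-SVP: eight pairs out of ten stay within 0.9 kcal/mol; the lower member stays the lower in 217 of 237 pairs that can be ranked; for a single reaction energy the median shift is 4.3 kcal/mol, two times the difference's 0.4 kcal/mol or more; agreement between the two settings is counted; the accuracy of either level is a separate matter.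

In this pair the difference changes by 1.0 kcal/mol, outside the rule's 0.9 kcal/mol; the ranking is the same both times: the dimethoxymethyl member lies lower at B3LYP/def2-SVP and at B3LYP-D3(BJ)/def2-SVP.

How often such an estimate holds was counted on some computed cases of the class; for further cases it may hold less often.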